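Only one bond has to be made in `c1cc(-c2cn[c:3]([N:5]=[N+:6]=[N-:4])[n:8]c2)co1>>c1cc(-c2cn[c:3]3[n:5][n:6][n:4][n:8]3c2)co1`, namely N8-N4, and none has to be broken outright. On the left side, the chain of N5, N6 and N4 hangs on C3 through N5. The central N6 carries a formal positive charge and the terminal N4 a formal negative charge. C3 stands in a six-membered ring between N8 and a second ring nitrogen, and another carbon of that ring carries a five-membered ring with one oxygen, which takes no part in the change. Once N4 is bonded to N8, a new five-membered ring closes, made up of C3, N5, N6, N4 and N8. This ring shares C3 and N8 with the six-membered ring. Other bonds change in order: C3-N5 gains double-bond character, N5-N6 and C3-N8 drop to single bonds in the product's Kekulé form, and N6-N4, though still double in that form, gives up the partial triple-bond character it has in the azide. The step drawn here, read from left to right, is an azide-tetrazole ring closure.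

The saddle point and the minima on both sides were optimised at B3LYP-D3(BJ)/def2-SVP, and each other level named below is a single point on those structures. Three questions are open. How high is the barrier at the level of the optimisation? How far does that number differ at the other levels? And what is the reaction energy at each of them?

Unless something else is named, an energy here is an electronic energy at B3LYP-D3(BJ)/def2-SVP in the gas phase, and a barrier is counted from the reactant at its lowest located minimum. For the step as drawn, the calculation gives a barrier in electronic energy above the reactant at its lowest located minimum at B3LYP-D3(BJ)/def2-SVP in the gas phase that comes to 24.8 kcal/mol. Between the two sides it finds a reaction energy in electronic energy between the separate, relaxed molecules of the two sides at B3LYP-D3(BJ)/def2-SVP in the gas phase that comes to 6.0 kcal/mol.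

The first single point on these structures yields a barrier in electronic energy above the reactant at its lowest located minimum at M06-2X/def2-TZVP//B3LYP-D3(BJ)/def2-SVP in the gas phase that comes to 27.7 kcal/mol. Its counterpart for the two sides is a reaction energy in electronic energy between the separate, relaxed molecules of the two sides at M06-2X/def2-TZVP//B3LYP-D3(BJ)/def2-SVP in the gas phase that comes to 2.8 kcal/mol. Going from B3LYP-D3(BJ)/def2-SVP to M06-2X/def2-TZVP//B3LYP-D3(BJ)/def2-SVP, in electronic energy in the gas phase, raises the barrier, counted from the reactant at its lowest located minimum, by 2.8 kcal/mol.

The next single point keeps that basis set and changes the functional. It yields a barrier in electronic energy above the reactant at its lowest located minimum at PBE0-D3(BJ)/def2-TZVP//B3LYP-D3(BJ)/def2-SVP in the gas phase that comes to 24.1 kcal/mol. For the two sides there is a reaction energy in electronic energy between the separate, relaxed molecules of the two sides at PBE0-D3(BJ)/def2-TZVP//B3LYP-D3(BJ)/def2-SVP in the gas phase that comes to 0.4 kcal/mol. Going from B3LYP-D3(BJ)/def2-SVP to PBE0-D3(BJ)/def2-TZVP//B3LYP-D3(BJ)/def2-SVP, in electronic energy in the gas phase, moves the barrier, counted from the reactant at its lowest located minimum, by 0.8 kcal/mol, which counts as about the same.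

The last single point returns to the basis set of the optimisation, with a different functional. Here the step has a barrier in electronic energy above the reactant at its lowest located minimum at ωB97X-D/def2-SVP//B3LYP-D3(BJ)/def2-SVP in the gas phase that comes to 26.2 kcal/mol. The two sides are separated by a reaction energy in electronic energy between the separate, relaxed molecules of the two sides at ωB97X-D/def2-SVP//B3LYP-D3(BJ)/def2-SVP in the gas phase that comes to 2.4 kcal/mol. Going from B3LYP-D3(BJ)/def2-SVP to ωB97X-D/def2-SVP//B3LYP-D3(BJ)/def2-SVP, in electronic energy in the gas phase, raises the barrier, counted from the reactant at its lowest located minimum, by 1.4 kcal/mol.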